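Read from the drawing, `Fc1c(F)c(F)c(-[c:7]2nc[cH:8][n:5][n:4]2)c(F)c1F.C1CC1[C:2]#[CH:9]>>Fc1c(F)c(F)c(-[c:7]2nc[cH:8][cH:9][c:2]2C2CC2)c(F)c1F.[N:5]#[N:4]` places a pentafluorophenyl group on C7 of the six-membered ring, and C7 has the ring nitrogen N4 as a neighbour. N4 is bonded to N5, and N5 to C8, the ring carbon opposite C7, which carries one hydrogen. The alkyne carries a cyclopropyl group on C2 and a hydrogen on C9. Two bonds form, C7-C2 and C8-C9. Two bonds break, C7-N4 and N5-C8. N4 and N5 leave the ring as dinitrogen. The new six-membered ring holds the pentafluorophenyl group on C7 and the cyclopropyl group on the neighbouring C2, while C8 and C9 are adjacent ring carbons that each carry a hydrogen. The step drawn here, read from left to right, is a Diels-Alder reaction of a triazine or pyridazine with an alkyne in which dinitrogen leaves in the same kinetic step. From the saddle point the path followed at this level leads down to the aromatic ring and dinitrogen and passes the bicyclic adduct's geometry without stopping at a minimum.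

The saddle point and the minima on both sides were optimised at B3LYP-D3(BJ)/def2-SVP, and every other level named here is a single point on those structures. How high is the barrier of this step, and how far does its number differ from one basis set to another on the same structures? What reaction energy belongs to each level? The level is B3LYP-D3(BJ)/def2-SVP in the gas phase, the energies are given in electronic energy and a barrier is counted from the separated molecules, unless something else is named. For the saddle point, the optimisation level yields a barrier of 16.7 kcal/mol at B3LYP-D3(BJ)/def2-SVP in the gas phase, in electronic energy, above the separated molecules. The first single point gives a barrier of 15.3 kcal/mol at B3LYP-D3(BJ)/6-31G(d)//B3LYP-D3(BJ)/def2-SVP in the gas phase, in electronic energy, above the separated molecules. The second single point gives a barrier of 21.4 kcal/mol at B3LYP-D3(BJ)/def2-TZVP//B3LYP-D3(BJ)/def2-SVP in the gas phase, in electronic energy, above the separated molecules.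

Now the reaction energies, taken between the two sides of the step as drawn. The optimisation level yields a -100.8 kcal/mol reaction energy at B3LYP-D3(BJ)/def2-SVP in the gas phase, in electronic energy, between the separate, relaxed molecules of the two sides. The first single point gives a -101.0 kcal/mol reaction energy at B3LYP-D3(BJ)/6-31G(d)//B3LYP-D3(BJ)/def2-SVP in the gas phase, in electronic energy, between the separate, relaxed molecules of the two sides. The second single point gives a -99.6 kcal/mol reaction energy at B3LYP-D3(BJ)/def2-TZVP//B3LYP-D3(BJ)/def2-SVP in the gas phase, in electronic energy, between the separate, relaxed molecules of the two sides.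

What remains is the size and direction of each shift in the barrier, taken in the same order of levels. Set against B3LYP-D3(BJ)/def2-SVP, B3LYP-D3(BJ)/6-31G(d)//B3LYP-D3(BJ)/def2-SVP lowers the barrier, counted from the separated molecules, by 1.4 kcal/mol; both barriers are in electronic energy in the gas phase. Set against B3LYP-D3(BJ)/def2-SVP, B3LYP-D3(BJ)/def2-TZVP//B3LYP-D3(BJ)/def2-SVP raises the barrier, counted from the separated molecules, by 4.7 kcal/mol; both barriers are in electronic energy in the gas phase.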